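`CC(C)(N)C1C[CH:4]=[CH:1]1.O=[CH2:8]`

C1-H8 and C4-C8 are the bonds to be made and C8-H8 is the bond to be broken in the reaction `CC(C)(N)C1C[CH:4]=[CH:1]1.O=[CH2:8]>>CC(C)(N)C1C[CH:4]([CH:8]=O)[CH2:1]1`. The steps classed with this one are steps that start from two molecules, taken from a public data set and computed anew; they share one pattern of bonds with it: a carbon-carbon bond forms, a carbon-hydrogen bond forms, a carbon-hydrogen bond breaks and a carbon-carbon double bond becomes a single bond. For the class it counts which bonds change and which of them share an atom, nothing else in the molecules; no member has more than 10 non-hydrogen atoms. The alkene partner, `CC(C)(N)C1[CH:1]=[CH:4]C1`, is a cyclobutene, a ring of four carbons that holds the double bond C4-C1. Each of these two alkene carbons bears one hydrogen and no other substituent. Going round the ring, C1 is bonded to a saturated carbon that bears the side chain, and C4 is bonded to a methylene carbon, which closes the ring at that same saturated carbon. The side chain is a single carbon bearing two methyl groups and an amino group, and it stands on neither reacting atom. The other partner, `[CH2:8]=O`, is formaldehyde, whose carbon C8 bears the oxygen and two hydrogens, one of them H8. This molecule adds across the alkene with its carbon and one of its hydrogens: H8 goes to C1, C8 goes to C4, and C4-C1 drops to a single bond. At the saddle point, C1, C4, C8 and H8 form a ring of four atoms. The product, `CC(C)(N)C1C[CH:4]([CH:8]=O)[CH2:1]1`, is a cyclobutane aldehyde: C4 now bears a formyl group, with C8 as its carbon, and C1 is a new methylene carbon that holds the former H8. Barriers from the separated molecules, in electronic energy, in the gas phase, on geometries optimised at B3LYP-D3(BJ)/def2-SVP. From M06-2X/def2-TZVP to ωB97M-V/def2-TZVP this step's barrier goes from 44.0 kcal/mol to 44.1 kcal/mol: by +0.1 kcal/mol. Of its class 86 steps are computed alike: for them that move has a median of -0.3 kcal/mol, and eight of ten lie between -1.8 kcal/mol and +0.8 kcal/mol: this step lies inside that span. The class's median move is small, -0.3 kcal/mol, so it is the allowance that counts; for a next step of this class computed alike, add the class's median to its barrier at M06-2X/def2-TZVP and allow 1.5 kcal/mol either way for the barrier at ωB97M-V/def2-TZVP: the sum lay that near in eight of ten or more of the steps counted. Taken as it is, this step's barrier at M06-2X/def2-TZVP misses the one at ωB97M-V/def2-TZVP by 0.1 kcal/mol; once the median is added the distance is 0.4 kcal/mol (the sum: 43.7 kcal/mol): within the allowance; on this step the median added makes the miss larger, not smaller. The 86 steps counted include this step.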